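`CC[C:6]([CH:5]=[CH2:8])=[CH2:1].O=C1OC(=O)[CH:9]=[CH:7]1`

Start with the bonds. C8-C7 forms. C1-C9 forms. These two new bonds join the ends of one molecule to the two ring carbons of the other.

I name the players. The diene is `C=CC(=C)CC`, with labels `CC[C:6]([CH:5]=[CH2:8])=[CH2:1]`. C6 carries the ethyl group and the methylene end C1. C5 carries the methylene end C8. The partner is `O=C1C=CC(=O)O1`, with labels `O=C1OC(=O)[CH:9]=[CH:7]1`, a five-membered ring in which C7 and C9 are joined by a double bond, each next to a carbonyl carbon.

Now the bonds inside. C8-C5 drops to a single bond. C6-C1 drops to a single bond. C7-C9 drops to a single bond. C5-C6 rises to a double bond. I check this against the product, `CC[C:6]1=[CH:5][CH2:8][C@H:7]2C(=O)OC(=O)[C@H:9]2[CH2:1]1`. Yes: C6 and C5 share the one remaining carbon-carbon double bond, and C7 and C9 are now the two fusion carbons, each with one hydrogen.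

At the saddle point the reacting atoms C1, C6, C5, C8, C7 and C9 form a ring of six atoms, and the approach is exo. The saddle point and the minima on both sides were optimised at B3LYP-D3(BJ)/def2-SVP in the gas phase. Every other level is a single point on those structures.

What is open? How high is the barrier at the level of the geometries? What does each of the other four levels do to it? How much energy does the step release at each level?

I need a convention before any energy: what follows is electronic energy at B3LYP-D3(BJ)/def2-SVP in the gas phase wherever nothing else is named, with each barrier counted from the separated molecules.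

Shifts come before absolute values, and I keep one order of levels throughout. I begin where the dispersion term is absent: in electronic energy in the gas phase, the change from B3LYP-D3(BJ)/def2-SVP to B3LYP/6-31G(d)//B3LYP-D3(BJ)/def2-SVP raises the barrier, counted from the separated molecules, by 8.5 kcal/mol. Next, with that term back in place, in electronic energy in the gas phase, the change from B3LYP-D3(BJ)/def2-SVP to B3LYP-D3(BJ)/6-31G(d)//B3LYP-D3(BJ)/def2-SVP moves the barrier, counted from the separated molecules, by 0.9 kcal/mol, which counts as about the same. Then the triple-zeta basis: in electronic energy in the gas phase, the change from B3LYP-D3(BJ)/def2-SVP to B3LYP-D3(BJ)/def2-TZVP//B3LYP-D3(BJ)/def2-SVP raises the barrier, counted from the separated molecules, by 3.0 kcal/mol. Finally the level of another family: in electronic energy in the gas phase, the change from B3LYP-D3(BJ)/def2-SVP to M06-2X/6-31G(d)//B3LYP-D3(BJ)/def2-SVP raises the barrier, counted from the separated molecules, by 3.0 kcal/mol.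

Now the barriers themselves, in that order. As the calculation has it, the barrier in electronic energy above the separated molecules in the gas phase, always with the saddle point and the minima on both sides as optimised at B3LYP-D3(BJ)/def2-SVP, comes to 7.5 kcal/mol at B3LYP-D3(BJ)/def2-SVP, 16.0 kcal/mol at B3LYP/6-31G(d), 6.6 kcal/mol at B3LYP-D3(BJ)/6-31G(d), 10.5 kcal/mol at B3LYP-D3(BJ)/def2-TZVP and 10.5 kcal/mol at M06-2X/6-31G(d).

Now the other side of the step. At the level of the geometries the computed result is a reaction energy of -46.8 kcal/mol in electronic energy between the separate, relaxed molecules of the two sides at B3LYP-D3(BJ)/def2-SVP in the gas phase. The next level in my order yields a reaction energy of -38.2 kcal/mol in electronic energy between the separate, relaxed molecules of the two sides at B3LYP/6-31G(d)//B3LYP-D3(BJ)/def2-SVP in the gas phase. After it stands a reaction energy of -45.9 kcal/mol in electronic energy between the separate, relaxed molecules of the two sides at B3LYP-D3(BJ)/6-31G(d)//B3LYP-D3(BJ)/def2-SVP in the gas phase. The fourth entry is a reaction energy of -39.0 kcal/mol in electronic energy between the separate, relaxed molecules of the two sides at B3LYP-D3(BJ)/def2-TZVP//B3LYP-D3(BJ)/def2-SVP in the gas phase. The series closes with a reaction energy of -51.1 kcal/mol in electronic energy between the separate, relaxed molecules of the two sides at M06-2X/6-31G(d)//B3LYP-D3(BJ)/def2-SVP in the gas phase.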